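Start at the reactant end of the path, before any bond has started to change. The step as drawn is `N#CC[C@@H:5]1[CH:4]=[CH:8][CH2:9][S@@:7](=O)[O:3]1>>N#CC/[CH:5]=[CH:4]/[CH:8]=[CH2:9].O=[S:7]=[O:3]`. The step drawn here, read from left to right, is a retro-hetero-Diels-Alder loss of sulfur dioxide from a sultine to a diene.

The reactant, `N#CC[C@@H:5]1[CH:4]=[CH:8][CH2:9][S@@:7](=O)[O:3]1`, is a single molecule with a single ring. Walk round that ring by the labels: C5 is joined to C4, C4 is double-bonded to C8, C8 is joined to C9, C9 is joined to S7, S7 is joined to O3, and O3 is joined back to C5. This gives a six-membered ring of four carbons, one sulfur and one oxygen. S7 also carries a second oxygen, outside the ring, drawn with a double bond.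

Now the groups at the reacting atoms. C5 bears one hydrogen and a cyanomethyl group: a methylene sits directly on C5, and the cyano group sits on that methylene. C4 and C8 bear one hydrogen each. C9 is a plain methylene with two hydrogens and no other group. One end of the four-carbon stretch therefore carries the substituent and the other end carries none. The drawing also fixes the configuration at two centres, C5 and S7, and neither centre remains in the products.

Two bonds break: C9-S7 and C5-O3. No bond is drawn between two atoms that were unbonded in the reactant. The four carbons C5, C4, C8 and C9 stay joined in a chain and leave as the diene `[CH2:9]=[CH:8]/[CH:4]=[CH:5]/CC#N`. In that diene, C4-C5 rises to a double bond, C9-C8 rises to a double bond, and C8-C4 drops to a single bond. C9 ends as a terminal methylene, and C5 keeps its hydrogen and its cyanomethyl group, with the new double bond drawn trans. The cyano group stays as it is drawn. S7 and O3 stay joined and leave with the outer oxygen as sulfur dioxide, `O=[S:7]=[O:3]`, in which O3-S7 rises to a double bond. One molecule thus becomes two. At the saddle point the reacting atoms form a ring of six atoms, and the shape is exo.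

Energies are electronic, at B3LYP-D3(BJ)/def2-SVP in the gas phase, counted from the minimum at the reactant end of the path; how far a bond has come means the share made of its change in Wiberg bond order between the path's two ends. 21.0 kcal/mol up to the saddle point, +9.3 kcal/mol from end to end of the path. At the saddle point C9-S7 measures 2.32 Å (bond order 0.41) and C5-O3 measures 1.95 Å (bond order 0.40). There the two breaking bonds have come 55% of their way on the mean; in its class, 276 steps computed alike, the median is 55% and eight of ten lie between 53% and 57%: this step lies inside that span. Up to a reaction energy of +7.3 kcal/mol, their median, these steps make up the less uphill half, with saddle points at a median of 54%; the other half at 56%: in this class the bonds have come less far at the saddle points of the less uphill steps; this step is of the more uphill half. Three classes computed alike, in the order of their median reaction energies, each with that median and with the median of how far the bonds have come at its saddle points: 35 steps of the kind a 1,3-dipolar cycloaddition of a nitrile ylide to an imine: -56.2 kcal/mol, 26%; 168 steps of the kind a [3,3]-sigmatropic rearrangement of an allylic cyanate or thiocyanate to an isocyanate or isothiocyanate: -29.7 kcal/mol, 38%; this step's own class, 276 steps: +7.3 kcal/mol, 55%. On a next step of this step's class allow for 2 points to either side of the class's median: eight of ten or more of its steps lie within that; less far the less uphill that next step is.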